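`COC[C@@H:2](C)[CH2:8][N+:9](C)(C)[O-:7]`

The forecaster reasoned that O7, the negatively charged oxygen on N9, would reach back and pluck H2 from C2. The forecaster pictured C8-N9 letting go in that same single step.

Here is the reaction as drawn: `COC[C@@H:2](C)[CH2:8][N+:9](C)(C)[O-:7]>>COC[C:2](C)=[CH2:8].C[N:9](C)[OH:7]`. The reactant `COC[C@@H:2](C)[CH2:8][N+:9](C)(C)[O-:7]` has C2 bearing H2, a methyl group, a methoxymethyl group and the methylene carbon C8. C8 is bonded to N9, which also carries two methyl groups and O7, with a formal positive charge on N9 and a formal negative charge on O7. On the product side stand the alkene `[CH2:8]=[C:2](C)COC` and the hydroxylamine `C[N:9](C)[OH:7]`. H2-O7 forms, H2-C2 breaks, C8-N9 breaks, and C2-C8 rises to a double bond.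

The forecaster thought the oxide oxygen would act as a strong internal base. It reasoned that the methoxymethyl group would slightly acidify H2 and ease its transfer. The forecaster expected an alkene with two substituents on C2 to be a stable one. It reasoned that the amine end would be a fair leaving group once N9 was neutralised. The forecaster argued that bringing O7 over to H2 would cost some energy, and that this cost would show up in the barrier. For the transition state, the forecaster expected the hydrogen to stand roughly midway between C2 and O7. It reasoned that C8-N9 would be partly broken at that point. The hydrogen transfer and the cleavage should run together, and the transition state should look neither like the reactant nor like the products.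

The calculation locates a transition state with a single imaginary frequency of 1288i cm-1. Of the stretching of the three forming and breaking bonds in the imaginary mode, H2-C2 makes up 50%, of the stretching of the three forming and breaking bonds in the imaginary mode, H2-O7 makes up 49% and of the stretching of the three forming and breaking bonds in the imaginary mode, C8-N9 makes up 0%.

Now the distances around the moving hydrogen. At the start of the path, the optimised structure has an H2-C2 distance of 1.10 Å at the reactant end of the path. Further on comes an H2-C2 distance of 1.37 Å at the transition state. The forecast of 1.32 Å for H2-C2 came out 0.05 Å too short, which counts as a hit.

On the oxygen side, the new bond ends with an H2-O7 distance of 0.97 Å at the product end of the path. Back on the way there stands an H2-O7 distance of 1.25 Å at the transition state. The forecast of 1.28 Å for H2-O7 came out 0.03 Å too long, which counts as a hit.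

The carbon-nitrogen bond starts with a C8-N9 distance of 1.54 Å at the reactant end of the path and then stands at a C8-N9 distance of 2.07 Å at the transition state.

Distances alone leave open how far each bond has come. For that question, by bond order is meant the Wiberg bond order in the IAO basis, by charge the IAO charge, at B3LYP-D3(BJ)/def2-SVP. The computed structure has H2-C2 with a bond order of 0.43 at the transition state, H2-O7 with a bond order of 0.44 and C8-N9 with a bond order of 0.40. Beside them stands C2-C8 with a bond order of 1.36. The bond order of H2-C2 at the transition state, 0.43, and that of C8-N9, 0.40, are about the same. H2-O7 has covered 53% of the way to its product bond order at the transition state, H2-C2 has covered 54% of the way to its product bond order and C8-N9 has covered 55% of the way to its product bond order. On average the three forming and breaking bonds stand at 54% of their change in bond order. The same structure carries a synchronicity of 0.99 at the transition state. At the transition state, H2-O7, H2-C2 and C8-N9 are about equally far along. Along the path H2-C2 and H2-O7 change together, and along the path the bonds change in one stage. The blind forecast that the transition state would be central holds: the transition state is central.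

The charges come next, atom by atom. O7 starts with -0.71 e on O7 at the reactant end of the path and reaches -0.49 e on O7 at the transition state. N9 starts with 0.28 e on N9 at the reactant end of the path and reaches 0.11 e on N9 at the transition state. The travelling hydrogen starts with 0.16 e on H2 at the reactant end of the path and reaches 0.24 e on H2 at the transition state.

That leaves the energy of the step. For the energies, the level is ωB97M-V/def2-TZVP//B3LYP-D3(BJ)/def2-SVP in the gas phase and the energies are given in electronic energy with zero-point energy, unless something else is named; a barrier is counted from the reactant at its lowest located minimum. The overall reaction comes with a reaction energy of 1.8 kcal/mol in electronic energy with zero-point energy between the separate, relaxed molecules of the two sides at ωB97M-V/def2-TZVP//B3LYP-D3(BJ)/def2-SVP in the gas phase.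

Next, the surroundings of the molecule. Going from the gas phase to the SMD (solvation model based on density) continuum model of toluene at B3LYP-D3(BJ)/def2-SVP, in electronic energy, raises the barrier, counted from the reactant at its lowest located minimum, by 1.8 kcal/mol. Going from the gas phase to the SMD (solvation model based on density) continuum model of acetonitrile at B3LYP-D3(BJ)/def2-SVP, in electronic energy, raises the barrier, counted from the reactant at its lowest located minimum, by 4.3 kcal/mol.

For the climb itself, on the geometries optimised at B3LYP-D3(BJ)/def2-SVP, the saddle point's and those of the minima on both sides, the barrier in electronic energy with zero-point energy above the reactant at its lowest located minimum in the gas phase comes to 14.4 kcal/mol at B3LYP-D3(BJ)/def2-SVP, 18.8 kcal/mol at B3LYP/6-31G(d), 17.9 kcal/mol at B3LYP-D3(BJ)/6-31G(d), 23.3 kcal/mol at M06-2X/6-31G(d) and 24.3 kcal/mol at ωB97M-V/def2-TZVP. The blind forecast of 27.0 kcal/mol for the barrier in electronic energy with zero-point energy above the reactant at its lowest located minimum at ωB97M-V/def2-TZVP//B3LYP-D3(BJ)/def2-SVP in the gas phase came out 2.7 kcal/mol too high.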